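`C[N:3]1[O:8][N:6]=[C:2](N)[CH2:5]1`

Bonds to track: C5-C2 breaks and N3-O8 breaks. Nothing new forms, so this step is a ring coming apart into two fragments.

The starting material is `C[N:3]1[O:8][N:6]=[C:2](N)[CH2:5]1`. As drawn it is a ring of five atoms: N3 carries a methyl group and is bonded to O8, O8 to N6, N6 is double-bonded to C2, C2 carries the amino group and is bonded to the methylene C5, and C5 goes back to N3. Cutting at the two places above leaves C5 with N3 in one fragment, and C2, N6 and O8 in the other.

The fragments are `C[N:3]=[CH2:5]` and `[NH2+]=[C-:2][N:6]=[O:8]`. In the drawn structures C5-N3 rises to a double bond, which gives the imine with the methyl group still on N3. O8-N6 rises to a double bond as well, as does the bond from C2 to the amino nitrogen, while N6-C2 drops to a single bond. The other fragment is drawn with a positive formal charge on the amino nitrogen and a negative one on C2. At the saddle point the reacting atoms form a ring of five atoms.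

The saddle point and the minima on both sides were optimised at B3LYP-D3(BJ)/def2-SVP; every other level is a single point on those geometries. Questions for later: how high is the barrier at the geometry's own level? How does the number move when the dispersion term is left out, and how when the level is changed altogether? Where do the products lie relative to the ring?

Convention for these notes: what follows is electronic energy at B3LYP-D3(BJ)/def2-SVP in the gas phase wherever nothing else is named, with each barrier counted from the minimum at the reactant end of the path.

Starting with the geometry's own level, the ring opening has a barrier in electronic energy above the minimum at the reactant end of the path at B3LYP-D3(BJ)/def2-SVP in the gas phase that comes to 32.3 kcal/mol. For the product side I note a reaction energy of 10.7 kcal/mol in electronic energy between the minima at the two ends of the path at B3LYP-D3(BJ)/def2-SVP in the gas phase.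

Next comes the second level. The single points give a barrier in electronic energy above the minimum at the reactant end of the path at B3LYP/def2-SVP//B3LYP-D3(BJ)/def2-SVP in the gas phase that comes to 32.2 kcal/mol. As a shift, at B3LYP-D3(BJ)/def2-SVP, in electronic energy, the D3(BJ) dispersion term moves the barrier, counted from the minimum at the reactant end of the path, by 0.1 kcal/mol, which counts as about the same. The product side then has a reaction energy of 9.0 kcal/mol in electronic energy between the minima at the two ends of the path at B3LYP/def2-SVP//B3LYP-D3(BJ)/def2-SVP in the gas phase.

Then the third level. There the calculation finds a barrier in electronic energy above the minimum at the reactant end of the path at ωB97M-V/def2-TZVP//B3LYP-D3(BJ)/def2-SVP in the gas phase that comes to 45.3 kcal/mol. Against the geometry's own level, in electronic energy in the gas phase, the change from B3LYP-D3(BJ)/def2-SVP to ωB97M-V/def2-TZVP//B3LYP-D3(BJ)/def2-SVP raises the barrier, counted from the minimum at the reactant end of the path, by 13.0 kcal/mol. The fragments come with a reaction energy of 21.3 kcal/mol in electronic energy between the minima at the two ends of the path at ωB97M-V/def2-TZVP//B3LYP-D3(BJ)/def2-SVP in the gas phase.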